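The forecaster saw the drawing, the bonds that change, the level and the medium, and it saw no number from the calculation. Here is the step as drawn: `Fc1cccc([C:1]#[N+:2][O-:5])c1.CCO[C:9]#[CH:3]>>CCO[c:9]1[o:5][n:2][c:1](-c2cccc(F)c2)[cH:3]1`. As drawn, from left to right, this step is a 1,3-dipolar cycloaddition of a nitrile oxide to an alkyne. Partner A is `[O-:5][N+:2]#[C:1]c1cccc(F)c1`, which bears C1, N2 and O5, and partner B is `[CH:3]#[C:9]OCC`, which bears C3 and C9.

Start with what the drawing itself tells a chemist. In partner A, C1 carries the fluorophenyl ring and is triple-bonded to N2, and N2 carries O5. Formally N2 is positive and O5 is negative. In partner B, C3 is the end of the triple bond that carries the hydrogen, and C9 carries the ethoxy group. Two bonds form: C1-C3 and O5-C9. They close a five-membered ring, and reading round it gives O5, N2, C1, C3 and C9. In the product C1 still carries the fluorophenyl ring and C9 still carries the ethoxy group.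

The forecaster reasoned that the ethoxy group would feed electron density into the triple bond and make C3 the nucleophilic end. It reasoned that C9 would carry some positive character. The forecaster judged C1 to be the electrophilic end of the dipole and O5 to be its nucleophilic end. It concluded that both partners would be strongly polarized, so it expected the two new bonds to form unevenly. It expected C1-C3 to be the shorter of the two at the transition state, and it guessed a length for each.

For the barrier, the forecaster reasoned that an alkyne would need some geometric distortion before it could react. It argued that the donor group and a favorable orbital match should lower the barrier, and it guessed one figure for the electronic energy. The forecaster expected the step to be strongly exothermic, so it concluded that the transition state should lie early. It pictured both new bonds as still long at that point compared with the product.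

Now to the calculated structures. The optimised transition state has a C1-C3 distance of 2.15 Å at the transition state. The forecast of 2.20 Å for C1-C3 is 0.05 Å longer than the calculated value and counts as a hit. Across the ring, the same structure has an O5-C9 distance of 2.78 Å. The forecast of 2.60 Å for O5-C9 is 0.18 Å shorter than the calculated value. At the far end of the path the ring is closed, with a C1-C3 distance of 1.43 Å at the product end of the path and an O5-C9 distance of 1.34 Å.

How far have the bonds come at the saddle point? Bond orders are Wiberg bond orders in the IAO basis and charges are IAO charges, at B3LYP-D3(BJ)/def2-SVP. The two new contacts show a bond order of 0.29 for C1-C3 at the transition state and a bond order of 0.12 for O5-C9. Of the bonds already present in the partners, the computed structure has a bond order of 1.39 for N2-O5, a bond order of 2.08 for C1-N2 and a bond order of 2.45 for C3-C9. Put as progress, C1-C3 has covered 23% of the way to its product bond order, and O5-C9 has covered 10% of the way to its product bond order. The two forming bonds have made 17% of their change in bond order on average, and the calculation assigns a synchronicity of 0.62 at the transition state. The blind forecast that the transition state would be early holds: this is an early transition state. The path has a single stage.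

Charge passes between the two molecules on the way up. Partner A has taken up 0.10 e of charge at the transition state, and partner B has given up 0.10 e of charge at the transition state.

That leaves the energy, which is what a chemist planning this step asks about next. Unless something else is named, an energy here is an electronic energy at ωB97M-V/def2-TZVP on geometries from B3LYP-D3(BJ)/def2-SVP in the gas phase and a barrier is counted from the separated molecules. For the whole step, from the two starting molecules to the ring, the calculation has a reaction energy of -94.9 kcal/mol between the separate, relaxed molecules of the two sides, in electronic energy at ωB97M-V/def2-TZVP//B3LYP-D3(BJ)/def2-SVP in the gas phase.

The barrier can be split into what it costs to bend each partner into its transition-state shape and what the two bent partners gain from each other. The 15.5 kcal/mol of electronic energy to distort partner A, the 5.9 kcal/mol of electronic energy to distort partner B and the electronic interaction energy of -14.1 kcal/mol between them add up to the barrier of 7.3 kcal/mol in electronic energy above the separated molecules at B3LYP-D3(BJ)/def2-SVP in the gas phase.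

The climb itself comes out as a 13.0 kcal/mol barrier above the separated molecules, in electronic energy at ωB97M-V/def2-TZVP//B3LYP-D3(BJ)/def2-SVP in the gas phase. The blind forecast of 12.0 kcal/mol for the barrier in electronic energy above the separated molecules at ωB97M-V/def2-TZVP//B3LYP-D3(BJ)/def2-SVP in the gas phase lies 1.0 kcal/mol under the calculated value and counts as a hit.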